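What the forecaster could see was the drawn step, the bonds that change, the level, the medium and what was asked. It could not see a single number of the calculation. The step is drawn as `c1ccc([N-:2][N+:9]#[CH:6])cc1.CC(=O)N[CH:5]=[CH2:8]>>CC(=O)N[C@@H:5]1[CH:6]=[N:9][N:2](c2ccccc2)[CH2:8]1`.

The step drawn here, read from left to right, is a 1,3-dipolar cycloaddition of a nitrile imine to an alkene.

Partner A is `[CH:6]#[N+:9][N-:2]c1ccccc1`, which bears N2, C6 and N9, and partner B is `[CH2:8]=[CH:5]NC(C)=O`, which bears C5 and C8. In the product, N2 carries the phenyl ring and C5 carries the amide nitrogen. A five-membered ring runs through C5, C6, N9, N2 and C8. Two bonds form, C6-C5 and N2-C8, and C5-C8 drops to a single bond. C6 and N9 stay bonded, drawn double in the ring.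

How high should the barrier be? From these structures the forecaster reasoned that the amide group would push density onto C8. That should make C8 the nucleophilic carbon and C5 the carbon best able to stabilise positive charge. The forecaster thought that partner A would be most electrophilic at C6 and most nucleophilic at N2. It reasoned that the drawn path paired C6 with C5 and N2 with C8, so it judged the polar matching imperfect. That mismatch was expected to push the barrier above that of the best regiochemistry. The forecaster thought that hydrogen on C6 would leave partner A a very reactive dipole, which would hold the barrier down.

What should the forming bonds look like at the saddle point? The forecaster reasoned that C6 would accept density most readily. It thought that C5 could carry developing positive character with help from the amide nitrogen. It expected C6-C5 to be the shorter forming bond. N2-C8 would pair two nucleophilic ends, and it was expected to stay long.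

And where on the path should the saddle point lie? The forecaster judged that both bonds would still be far from their final lengths. It pictured partner A as only slightly bent, and it concluded that the transition state would sit early.

Now the calculation, and first the climb. The setting, unless another is named: electronic energy with zero-point energy, ωB97M-V/def2-TZVP//B3LYP-D3(BJ)/def2-SVP, the gas phase, with a barrier measured from the separated molecules. The barrier in electronic energy with zero-point energy above the separated molecules in the gas phase, always with the saddle point and the minima on both sides as optimised at B3LYP-D3(BJ)/def2-SVP, comes to 5.8 kcal/mol at B3LYP-D3(BJ)/def2-SVP, 4.0 kcal/mol at B3LYP-D3(BJ)/6-31G(d), 7.7 kcal/mol at B3LYP-D3(BJ)/def2-TZVP, 6.8 kcal/mol at M06-2X/6-31G(d) and 8.7 kcal/mol at ωB97M-V/def2-TZVP. The blind forecast of 12.0 kcal/mol for the barrier in electronic energy with zero-point energy above the separated molecules at ωB97M-V/def2-TZVP//B3LYP-D3(BJ)/def2-SVP in the gas phase was 3.3 kcal/mol too high.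

What does each partner pay to reach that point? The electronic distortion energy of partner B at B3LYP-D3(BJ)/def2-SVP in the gas phase, 4.8 kcal/mol, is smaller than that of partner A, 13.4 kcal/mol. Set against this stands an electronic interaction energy of -13.3 kcal/mol between the two distorted partners at the transition state at B3LYP-D3(BJ)/def2-SVP in the gas phase. Which frontier pairing lies closer? The gap from the HOMO of partner A to the LUMO of partner B at B3LYP-D3(BJ)/def2-SVP, 5.6 eV, is larger than the gap from the HOMO of partner B to the LUMO of partner A at B3LYP-D3(BJ)/def2-SVP, 4.8 eV.

Does a surrounding medium move the barrier? At B3LYP-D3(BJ)/def2-SVP, in electronic energy, the SMD (solvation model based on density) continuum model of toluene in place of the gas phase moves the barrier, counted from the separated molecules, by 0.8 kcal/mol: the two values count as about the same. At B3LYP-D3(BJ)/def2-SVP, in electronic energy, the SMD (solvation model based on density) continuum model of acetonitrile in place of the gas phase raises the barrier, counted from the separated molecules, by 1.9 kcal/mol.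

How does the step run to its end? The path has a single stage. It closes the ring with a -59.4 kcal/mol reaction energy at ωB97M-V/def2-TZVP//B3LYP-D3(BJ)/def2-SVP in the gas phase, in electronic energy with zero-point energy, between the separate, relaxed molecules of the two sides.

Next, the geometry of the saddle point. The optimised structure has C6-C5 at 2.23 Å at the transition state. The forecast of 2.20 Å for C6-C5 was 0.03 Å too short, which counts as a hit. The same structure shows N2-C8 at 2.41 Å. The forecast of 2.55 Å for N2-C8 was 0.14 Å too long, which counts as a hit. The closed ring has C6-C5 at 1.52 Å at the product end of the path and N2-C8 at 1.46 Å.

How far have the bonds come? By bond order is meant the Wiberg bond order in the IAO basis, by charge the IAO charge, at B3LYP-D3(BJ)/def2-SVP. The new contacts show C6-C5 with a bond order of 0.29 at the transition state and N2-C8 with a bond order of 0.22. Among the bonds already present in the partners stand C6-N9 with a bond order of 2.13, C5-C8 with a bond order of 1.61 and N9-N2 with a bond order of 1.39. C6-C5 stands at 29% of its change in bond order, and N2-C8 stands at 23% of its change in bond order. The two forming bonds have made 26% of their change in bond order on average. The blind forecast that the transition state would be early holds: the transition state is early.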